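Exam question: which bonds are made and broken in `C[C@@H:9]1[C:2](C(F)(F)F)=[CH:4][CH2:6][S:5]1(=O)=O>>C/[CH:9]=[C:2](/C(F)(F)F)[CH:4]=[CH2:6].O=[S:5]=O`, and how high is the barrier of this step?

As drawn, from left to right, this step is a cheletropic loss of sulfur dioxide from a 3-sulfolene to a diene.

C9-S5 breaks and C6-S5 breaks. C9-C2 rises to a double bond, C4-C6 rises to a double bond, and C2-C4 drops to a single bond. Each of the three carbon-carbon changes falls on a pair of atoms already joined in the reactant, and no new connection arises between atoms that stand apart there.

The reactant `C[C@@H:9]1[C:2](C(F)(F)F)=[CH:4][CH2:6][S:5]1(=O)=O` is a five-membered ring of four carbons and one sulfur. Going round it, S5 is joined to C9, C9 to C2, C2 to C4, C4 to C6, and C6 back to S5. Its one carbon-carbon double bond is C2-C4. S5 bears two oxygens, each doubly bonded, and these stay on S5 in the product. C2 bears the trifluoromethyl group and no hydrogen, and C4 bears one hydrogen. C6 is a methylene carbon with two hydrogens. C9 bears the methyl group and one hydrogen, and it is the one stereocentre of the ring. C9-S5 therefore joins sulfur to the carbon with the methyl group, and C6-S5 joins sulfur to the methylene carbon.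

The step gives two molecules. S5 ends up in sulfur dioxide, `O=S=O`, bonded to no carbon. The diene `[CH2:6]=[CH:4]/[C:2](=[CH:9]\C)C(F)(F)F` is an open chain whose new double bonds are C9-C2 and C4-C6, linked by C2-C4. C9 is no longer a stereocentre, and the chain is drawn with the methyl group and the trifluoromethyl group on opposite sides of C9-C2. C6 is now a terminal methylene end.

Both barriers count from the reactant at its lowest located minimum, at B3LYP-D3(BJ)/def2-SVP in the gas phase, with geometries and harmonic frequencies of that level; in this class one molecule passes through the saddle point. Vibrations keep half a quantum each even at absolute zero: the zero-point energy; its change on the way to the saddle point goes into the barrier. In electronic energy 23.8 kcal/mol, with zero-point energy 21.6 kcal/mol: this reaction's correction comes to -2.2 kcal/mol. Four in five of 488 counted reactions of the class show a correction from -2.2 kcal/mol to -1.7 kcal/mol, median -2.0 kcal/mol. Taking 2.0 kcal/mol off the electronic barrier of each of these reactions gave the one with zero-point energy to within 0.3 kcal/mol in at least four cases in five: the margin to keep. 23.8 kcal/mol less 2.0 kcal/mol leaves 21.8 kcal/mol; computed: 21.6 kcal/mol; the gap, 0.2 kcal/mol, lies inside the margin. This step's electronic barrier is better taken from ωB97M-V/def2-TZVP, which on the same geometries gives 38.1 kcal/mol.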